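The phenoxy member is `c1ccc(O[C@@H:2]2[CH:9]=[CH:5][CH2:1]2)cc1>>c1ccc(O/[CH:2]=[CH:9]/[CH:5]=[CH2:1])cc1`, and the tert-butoxy member is `CC(C)(C)O[C@H:2]1[CH:9]=[CH:5][CH2:1]1>>CC(C)(C)O/[CH:2]=[CH:9]/[CH:5]=[CH2:1]`. One class holds both reactions shown: taken from left to right as drawn, either one is an electrocyclic ring opening of a cyclobutene.

Both reactions share the same four reacting carbons, labelled C2, C9, C5 and C1 in each. On the left-hand side these four carbons form a ring: C2 is joined to C9 and C1, C9 is joined to C5 by the ring's double bond, and C1 is a methylene carbon joined to C5. On the right-hand side stands an open chain running C2, C9, C5, C1, with two double bonds and C1 as a methylene end. The ring bond C2-C1 breaks. C2-C9 rises to a double bond, and C5-C1 rises to a double bond. C9-C5 drops to a single bond.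

The one change from member to member is the group on C2. In the phenoxy member, an oxygen on C2 carries a benzene ring. In the tert-butoxy member, an oxygen on C2 carries a carbon with three methyl groups. Each group is bound through its oxygen directly to C2, an atom whose bonds change, on the left-hand side and on the right-hand side alike.

For both members the reaction energy is taken between the reactant and the product, each at its lowest located minimum, right-hand side less left-hand side; lower means further towards the negative; at 1.0 kcal/mol or less apart, two reaction energies are too close to call; structures are not part of the comparison: reactants and products are the gas-phase ones in both media; the level B3LYP-D3(BJ)/def2-SVP and electronic energy are common to the four reaction energies. The phenoxy member has a reaction energy of -14.1 kcal/mol in the gas phase, the tert-butoxy member one of -17.0 kcal/mol; the two differ by 2.9 kcal/mol, with the tert-butoxy member the lower. In a conductor-like polarizable continuum model of acetonitrile the phenoxy member shows a reaction energy of -14.3 kcal/mol, the tert-butoxy member one of -18.2 kcal/mol; the difference comes to 3.9 kcal/mol, and the lower value belongs to the tert-butoxy member. The tert-butoxy member's reaction energy less the phenoxy member's equals the energy of an exchange on paper, in which the tert-butoxy member's reaction runs forwards and the phenoxy member's backwards. The shifts from the gas phase to the conductor-like model of acetonitrile are -0.2 kcal/mol (the phenoxy member) and -1.2 kcal/mol (the tert-butoxy member); the difference between the two changes by 1.0 kcal/mol, from -2.9 kcal/mol to -3.9 kcal/mol. For this class the count runs over 177 pairs, which draw on 120 reactions: a reaction energy shifts by 0.6 kcal/mol in the median, a difference by 0.3 kcal/mol (sizes only); eight in ten differences change by 0.7 kcal/mol at most; for the 114 pairs that can be ranked in the gas phase, the ranking in the conductor-like model of acetonitrile is the same in 107, reversed in none and too close to call in 7; this pair is part of that count. For one more pair from the class, the difference in the conductor-like model of acetonitrile can be put equal to the one in the gas phase, a rule that is off by 0.7 kcal/mol or less eight times out of ten; of the 114 ranked pairs the ranking survives in 107; single reaction energies are shifted at least twice as much, 0.6 kcal/mol against 0.3 kcal/mol in the median; what is measured is the change of medium, not the error of the continuum model. This pair: a change of 1.0 kcal/mol in the difference, outside the 0.7 kcal/mol that covers eight pairs in ten; and the tert-butoxy member keeps the lower reaction energy from the gas phase to the conductor-like model of acetonitrile.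

How often such an estimate holds was counted on some computed cases of the class; for further cases it may hold less often.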